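What did the forecaster have to go on? Only the drawn structures, the list of bonds that change, and the level and medium of the calculation; no energy, no length and no bond order was shown to it. The reactant is `[H]/N=[CH:1]\[C:3](C[C:2](O)=[O:5])=N/[H]` and the product is `[H]/N=[CH:1]\[O:5][C:2]1(O)C/[C:3]1=N/[H]`.

What can anyone read off these two drawings? In the reactant C1 is bonded to C3, and C3 is tied through a methylene group to the acid carbon C2, which carries a hydroxyl group and the doubly bonded O5. In the product C1 sits on O5. C2, the methylene carbon and C3 make up a ring of three atoms. Between the two pictures C3-C1 breaks, C1-O5 forms and C2-C3 forms. In the drawings C2-O5 drops to a single bond. The reacting atoms C1, C3, C2 and O5 form a ring of four atoms at the saddle point.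

How high did the forecaster think the barrier would be? The forecaster reasoned that C3-C1 joins two imine carbons and would be costly to cleave. It reasoned that the small ring and the lost conjugation should put the product above the reactant in energy. The forecaster judged O5 a weak nucleophile toward C1, and it thought that the chain would have to bend tightly to bring both new contacts within reach. From these reasons it expected a rearrangement out of thermal reach.

Where did it place the transition state? The forecaster reasoned that a product so high in energy should give a late, product-like saddle point. C3-C1 was expected to be strongly stretched there, and C1-O5 was expected to be already substantially developed.

What does the geometry of the saddle point look like? The calculation gives C2-C3 at 1.87 Å and C1-O5 at 1.63 Å and C3-C1 at 2.05 Å at the transition state.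

How far has each bond come? A word on terms: by bond order is meant the Wiberg bond order in the IAO basis, by charge the IAO charge, at B3LYP-D3(BJ)/def2-SVP on the data set's geometries. The calculation finds a C3-C1 bond order of 0.36 at the transition state, alongside a C1-O5 bond order of 0.61 and a C2-C3 bond order of 0.37. The bond between the acid carbon and its oxygen shows a C2-O5 bond order of 1.16. In shares of the whole change, C3-C1 has made 64% of its change in bond order, and C1-O5 has made 59% of its change in bond order. For the ring-closing bond, C2-C3 has made 40% of its change in bond order. On the two bonds at C1: at the transition state, C3-C1 and C1-O5 are about equally far along. Over the set, the three forming and breaking bonds have made 54% of their change in bond order on average at the transition state, and the calculation gives a synchronicity of 0.87 at the transition state.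

Where does the charge sit in the four-atom ring? The calculation puts C2 with a charge of 0.51 e at the transition state and O5 with a charge of -0.44 e. The other two ring atoms are C1 with a charge of 0.17 e and C3 with a charge of 0.02 e.

Now the energies, and a convention is needed: what follows is electronic energy at B3LYP-D3/TZVP in the gas phase wherever nothing else is named, with each barrier counted from the reactant as the data set optimised it on its own. The energies are the RGD1 data set's own, at B3LYP-D3/TZVP; the set assigned the saddle point to this reaction with a trained classifier and reports no path followed from it at a DFT level; bond orders and charges are ours, at B3LYP-D3(BJ)/def2-SVP on the data set's geometries.

How high is the climb? The calculation gives a barrier of 104.2 kcal/mol in electronic energy at B3LYP-D3/TZVP in the gas phase (above the reactant as the data set optimised it on its own).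

Where does the product stand? The calculation gives a reaction energy of 47.8 kcal/mol in electronic energy at B3LYP-D3/TZVP in the gas phase (between the molecules of the two sides, each as the data set optimised it on its own).

And the way back? For the back reaction the calculation gives a reverse barrier of 56.4 kcal/mol in electronic energy at B3LYP-D3/TZVP in the gas phase (above the product as the data set optimised it on its own).

What became of the guesses, one at a time? On the barrier: the blind forecast of 55.0 kcal/mol for the barrier in electronic energy at B3LYP-D3/TZVP in the gas phase (above the reactant as the data set optimised it on its own) came out 49.2 kcal/mol too low.

On the character of the saddle point: the blind forecast that the transition state would be late does not hold: the transition state is central.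

On the new bond to oxygen: the blind forecast of 1.95 Å for C1-O5 at the transition state came out 0.32 Å too long.

On the breaking carbon-carbon bond: the forecast of 2.10 Å for C3-C1 came out 0.05 Å too long, which counts as a hit.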